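What happens to the atoms along the path of `CC(C)[CH:9]=[C:8]=O.COC(=O)OC[CH:7]=[O:6]>>COC(=O)OC[C@@H:7]1[C@H:9](C(C)C)[C:8](=O)[O:6]1`, where does its transition state lie, and how high is its barrier?

Two bonds have to be made: C9-C7 forms and C8-O6 forms. In the same step C9-C8 drops to a single bond and C7-O6 drops to a single bond. No atom leaves, and the product holds every atom of the two reactants. On the left stands the ketene `CC(C)[CH:9]=[C:8]=O`: C9 carries one hydrogen and the isopropyl group, and C8 is the central carbon of the ketene unit, double-bonded to C9 and to its terminal oxygen. Beside it stands the aldehyde `COC(=O)OC[CH:7]=[O:6]`: C7 carries one hydrogen and a methylene group, O6 is the carbonyl oxygen, and the methylene group bears the methyl carbonate. C8 keeps its terminal oxygen as a carbonyl group in the product. The isopropyl group stays on C9 and the methylene group stays on C7, so in the ring these two substituents stand on neighbouring atoms. The drawn product holds a four-membered ring. That ring runs C7, C9, C8, O6 and back to C7. Nothing is drawn as an intermediate between the two sides of the arrow.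

The step drawn here, read from left to right, is a [2+2] cycloaddition of a ketene with a carbonyl compound to a beta-lactone.

Two conventions apply from here on. The level is B3LYP-D3(BJ)/def2-SVP in the gas phase and the energies are given in electronic energy, unless something else is named; a barrier is counted from the complex of the two partners. Charges are IAO charges and bond orders are Wiberg bond orders in the IAO basis. The path runs in one stage.

Where on the path does the transition state lie? The transition state lies at 34% of the stretch of the path in which the bonds change.

How far have the two forming bonds, C9-C7 and C8-O6, changed at that point? The two forming bonds have made 34% of their change in bond order at the transition state, on average: by that measure (under 40% early, over 60% late) it is early; where it lies on the way, in per cent of the stretch, is another measure.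

And how high is the barrier? The calculation finds a barrier in electronic energy above the complex of the two partners at B3LYP-D3(BJ)/def2-SVP in the gas phase that comes to 24.5 kcal/mol, with a barrier in electronic energy above the complex of the two partners at ωB97M-V/def2-TZVP//B3LYP-D3(BJ)/def2-SVP in the gas phase that comes to 26.4 kcal/mol beside it.

The pairs to watch now are C9 with C7 and C8 with O6. 49% into the stretch of the path in which the bonds change, the electronic energy at B3LYP-D3(BJ)/def2-SVP in the gas phase stands at 18.6 kcal/mol above the complex of the two partners; C9-C7 is 2.05 Å long (bond order 0.60), C8-O6 is 1.69 Å long (0.62). The same pairs stay in view for the next point on the path. 97% into that stretch the energy stands at -12.3 kcal/mol; C9-C7 is 1.60 Å long (bond order 0.93), C8-O6 is 1.39 Å long (0.97).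

At 97% of that stretch the path is not yet at its end: the energy there lies 16.5 kcal/mol above the minimum at the product end of the path. For the step as drawn, the calculation gives a -28.8 kcal/mol reaction energy in electronic energy between the minima at the two ends of the path at B3LYP-D3(BJ)/def2-SVP in the gas phase.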